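A: Bonds to make and break in `C/[N:7]=[C:1](\C)[CH-:6][N+:4]#[C:9]c1ccccc1>>C[n:7]1[c:1](C)[cH:6][n:4][c:9]1-c1ccccc1`: C9-N7 forms, and none breaks.

B: What does that closure build?

A: The product holds a five-membered ring with two nitrogens. The step drawn here, read from left to right, is a ring closure of a C-imidoyl nitrile ylide to an imidazole.

B: Which groups stand on or next to the reacting atoms?

A: C9 carries the phenyl group and N7 a methyl group. N7 is doubly bonded to C1, which bears the second methyl group. C1 is joined to C6, the formally negative carbon, and C6 to N4, the formally positive nitrogen, which is triply bonded to C9.

B: So the left side has a triple C9-N4, a double C1-N7 and a single C6-C1, and all three are ring bonds on the right. How close are C9 and N7 at the saddle point?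

A: The calculation locates a saddle point with a single imaginary frequency of 89i cm-1. Its geometry has C9-N7 measuring 2.72 Å at the transition state, and the path ends with C9-N7 measuring 1.38 Å at the product end of the path.

B: And the bond orders at that point?

A: The charges are IAO charges and the bond orders are of Wiberg's kind, in the IAO basis, at B3LYP-D3(BJ)/def2-SVP. The structure has a bond order of 0.13 for C9-N7 at the transition state, along with a bond order of 2.20 for C9-N4. Beside these stand a bond order of 1.68 for C1-N7 and a bond order of 1.18 for C6-C1. C9-N7 stands at 5% of its change in bond order.

B: Where does that place it on the path?

A: This is an early transition state.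

B: What happens to the charge on the two closing atoms?

A: For the carbon, the path runs from 0.04 e on C9 at the reactant end of the path to 0.18 e on C9 at the transition state. For the nitrogen, it runs from -0.34 e on N7 at the reactant end of the path to -0.37 e on N7 at the transition state.

B: How high is the barrier?

A: Energies are given in free energy (harmonic, 1 M) at ωB97M-V/def2-TZVP//B3LYP-D3(BJ)/def2-SVP in the gas phase, unless something else is named, and a barrier is counted from the reactant at its lowest located minimum. The calculation arrives at a 3.6 kcal/mol barrier in free energy (harmonic, 1 M) above the reactant at its lowest located minimum at ωB97M-V/def2-TZVP//B3LYP-D3(BJ)/def2-SVP in the gas phase.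

B: What does a continuum of acetonitrile do to it?

A: Going from the gas phase to the SMD (solvation model based on density) continuum model of acetonitrile at B3LYP-D3(BJ)/def2-SVP, in electronic energy, raises the barrier, counted from the reactant at its lowest located minimum, by 2.2 kcal/mol.

B: Where does the step end?

A: The closure ends with a reaction energy in free energy (harmonic, 1 M) between the separate, relaxed molecules of the two sides at ωB97M-V/def2-TZVP//B3LYP-D3(BJ)/def2-SVP in the gas phase that comes to -60.3 kcal/mol.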